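Exam question: state which bonds change in the step `CO/[C:2](=[N:3]\C)[N-:9][N+:1]#[C:6]c1ccc(C(F)(F)F)cc1>>CO[c:2]1[n:3](C)[c:6](-c2ccc(C(F)(F)F)cc2)[n:1][n:9]1`, where its transition state lies and how high its barrier is.

As drawn, from left to right, this step is a ring closure of an N-imidoyl nitrile imine to a 4H-1,2,4-triazole.

Answer: at the reactant end of the path the molecule is an open chain. C6 carries a phenyl ring with a trifluoromethyl group para to it, and it is drawn with a triple bond to N1, which bears the formal positive charge. N1 is bonded to N9, which bears the formal negative charge. N9 is bonded to C2. C2 carries the methoxy group and a double bond to N3, and N3 carries a methyl group. The two ends of this chain are therefore C6 and N3, with N1, N9 and C2 between them.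

One new bond is needed: C6-N3 forms and closes the chain. The drawn product holds a five-membered ring of three nitrogen atoms and two carbon atoms. No bond of the chain breaks as drawn, but the multiple bonds are redrawn. In one Kekulé drawing of the ring, C2-N3 drops to a single bond, N9-C2 rises to a double bond, and C6-N1 drops to a double bond. In the drawn product the methoxy group stays on C2, the methyl group stays on N3 and the phenyl ring stays on C6, while N1 and N9 stand side by side in the ring.

Two conventions apply to everything computed here. The charges are IAO charges and the bond orders are of Wiberg's kind, in the IAO basis. Unless something else is named, barriers are counted from the minimum at the reactant end of the path and given in electronic energy, in the gas phase, at B3LYP-D3(BJ)/def2-SVP.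

The bond to watch along the path is C6-N3. Where does the transition state lie? The transition state comes at 17% of the stretch of the path in which the bonds change. The atoms to look at are C6 and N3. The point at 17% of the stretch of the path in which the bonds change has an electronic energy at B3LYP-D3(BJ)/def2-SVP in the gas phase of 5.4 kcal/mol above the minimum at the reactant end of the path, with 2.47 Å for C6-N3 (bond order 0.17).

How high is the barrier? The calculation gives a barrier of 5.4 kcal/mol at B3LYP-D3(BJ)/def2-SVP in the gas phase, in electronic energy, above the minimum at the reactant end of the path. Beside it stands a barrier of 4.6 kcal/mol at ωB97M-V/def2-TZVP//B3LYP-D3(BJ)/def2-SVP in the gas phase, in electronic energy, above the minimum at the reactant end of the path.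

How far has C6-N3 come at the transition state? At the transition state the forming bond stands at 12% of its change in bond order; under 40% counts as early and over 60% as late, so it is early; the per cent of the stretch measures something else, the place on the way. The path runs in one stage.

Next, C6 and N3 once again. The point at 98% of the stretch of the path in which the bonds change has an electronic energy at B3LYP-D3(BJ)/def2-SVP in the gas phase of 35.1 kcal/mol below the minimum at the reactant end of the path, with 1.49 Å for C6-N3 (bond order 1.08). The path goes on beyond the point at 98% of that stretch: the energy there is still 16.3 kcal/mol above the minimum at the product end of the path. The step has a -51.4 kcal/mol reaction energy at B3LYP-D3(BJ)/def2-SVP in the gas phase, in electronic energy, between the minima at the two ends of the path. B3LYP-D3(BJ)/def2-SVP puts this step's reaction energy too high: on the same geometries ωB97M-V/def2-TZVP gives -59.4 kcal/mol.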